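The forecaster's first thought on seeing `C1CC1[NH+:8](C1CC1)[BH3-:6].FC[CH:2]=[O:4]>>C1CC1[N:8](C1CC1)[BH2:6].FC[CH2:2][OH:4]` was that H6 should travel to C2 as a hydride while H8 should travel to O4 as a proton. The step drawn here, read from left to right, is a transfer of two hydrogens from an amine borane to a carbonyl group. Partner A is `[BH3-:6][NH+:8](C1CC1)C1CC1`, which bears H6, B6, H8 and N8, and partner B is `[O:4]=[CH:2]CF`, which bears C2 and O4.

In the drawing, N8 carries two cyclopropyl groups and H8, and it is joined to B6, which carries H6 and two further hydrogens. N8 bears a formal plus charge and B6 a formal minus charge. In the aldehyde, C2 is doubly bonded to O4 and also carries a fluoromethyl group. Two bonds form, H6-C2 and H8-O4, and two break, H8-N8 and B6-H6. C2-O4 drops to a single bond, and N8 and B6 stay joined in the drawn product.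

The two cyclopropyl groups were expected to make H8 a somewhat better proton source and to make H6 slightly less hydridic. The forecaster reasoned that the fluoromethyl group should make C2 readier for the hydride and should make O4 a slightly poorer proton acceptor. The forecaster judged delivery to carbon the more demanding part, and it concluded that the fluorine should lower the barrier against a plain aldehyde. The forecaster argued that the entropy cost would already be largely paid in the complex, and it guessed one figure for the free-energy barrier on that footing. The forecaster reasoned that the boron-hydrogen bond should be weaker and longer than the nitrogen-hydrogen bond. H6 should therefore stand roughly midway between B6 and C2, and H8 should have only begun to leave N8. The forecaster guessed a figure for each of the two distances, H6-C2 and H8-N8. Averaged over both transfers, the transition state should be neither clearly reactant-like nor product-like, and the forecaster judged it central.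

Now to the calculation. It locates a saddle point with a single imaginary frequency of 508i cm-1, and the path has a single stage. For the motion along that mode, H6-C2 makes up 56% of the stretching of the four forming and breaking bonds in the imaginary mode, while H8-N8 makes up 7% of the stretching of the four forming and breaking bonds in the imaginary mode. B6-H6 makes up 19% of the stretching of the four forming and breaking bonds in the imaginary mode, and H8-O4 makes up 18% of the stretching of the four forming and breaking bonds in the imaginary mode.

Next, the distances around the moving hydrogens. On the boron side the path opens with B6-H6 at 1.23 Å at the reactant end of the path, and the saddle point has B6-H6 at 1.36 Å at the transition state. Toward carbon the path closes with H6-C2 at 1.11 Å at the product end of the path, and the saddle point has H6-C2 at 1.39 Å at the transition state. The forecast of 1.40 Å for H6-C2 came out 0.01 Å too long, which counts as a hit. On the nitrogen side the path opens with H8-N8 at 1.03 Å at the reactant end of the path, and the saddle point has H8-N8 at 1.11 Å at the transition state. The forecast of 1.20 Å for H8-N8 came out 0.09 Å too long, which counts as a hit. Across the gap to oxygen the saddle point has H8-O4 at 1.44 Å, and the path closes with H8-O4 at 0.97 Å at the product end of the path.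

How far each bond has come is a question for bond orders, and here charges are IAO charges and bond orders are Wiberg bond orders in the IAO basis, at B3LYP-D3(BJ)/def2-SVP. At the hydrogens, the bond order of H8-O4 at the transition state, 0.23, is smaller than that of H6-C2, 0.41, and the bond order of B6-H6 at the transition state, 0.52, is smaller than that of H8-N8, 0.65. Between the heavy atoms the saddle point has a C2-O4 bond order of 1.39 at the transition state and a B6-N8 bond order of 0.86. Around H6, H6-C2 has covered 44% of the way to its product bond order, and B6-H6 has covered 47% of the way to its product bond order. Around H8, H8-O4 has covered 22% of the way to its product bond order, and H8-N8 has covered 22% of the way to its product bond order. On average the four forming and breaking bonds stand at 34% of their change in bond order, and the calculation assigns a synchronicity of 0.77 at the transition state. On the look of the saddle point as a whole: the blind forecast that the transition state would be central does not hold: the saddle point is early.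

Next come the charges. At the oxygen the path opens with a charge of -0.39 e on O4 at the reactant end of the path, and the saddle point has a charge of -0.56 e on O4 at the transition state. At the boron the path opens with a charge of -0.35 e on B6 at the reactant end of the path, and the saddle point has a charge of -0.16 e on B6 at the transition state. Counted by whole molecules, partner A has given up 0.30 e of charge at the transition state, and partner B has taken up 0.30 e of charge at the transition state. Between the frontier orbitals of the separate partners, the gap from the HOMO of partner B to the LUMO of partner A at B3LYP-D3(BJ)/def2-SVP, 8.1 eV, is larger than the gap from the HOMO of partner A to the LUMO of partner B at B3LYP-D3(BJ)/def2-SVP, 5.8 eV.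

That leaves the energies. Unless the sentence names something else, read every energy as free energy (low modes after Grimme, 1 atm) at ωB97M-V/def2-TZVP on geometries from B3LYP-D3(BJ)/def2-SVP in the gas phase and every barrier as measured from the complex of the two partners. Bending the two partners into their transition-state shapes has a price, and the electronic distortion energy of partner B at B3LYP-D3(BJ)/def2-SVP in the gas phase, 13.4 kcal/mol, is smaller than that of partner A, 14.9 kcal/mol. Against that price stands an electronic interaction energy of -35.8 kcal/mol between the two distorted partners at the transition state at B3LYP-D3(BJ)/def2-SVP in the gas phase. Across the whole step the calculation gives a reaction energy of -16.6 kcal/mol in free energy (low modes after Grimme, 1 atm) between the minima at the two ends of the path at ωB97M-V/def2-TZVP//B3LYP-D3(BJ)/def2-SVP in the gas phase. The climb itself comes last. One set of structures, the saddle point and the minima on both sides as optimised at B3LYP-D3(BJ)/def2-SVP, gives a barrier in free energy (low modes after Grimme, 1 atm) above the complex of the two partners in the gas phase of 8.0 kcal/mol at B3LYP-D3(BJ)/def2-SVP, 11.9 kcal/mol at B3LYP/6-31G(d), 9.3 kcal/mol at M06-2X/6-311+G(d,p), 11.0 kcal/mol at ωB97X-D/6-311+G(d,p) and 11.9 kcal/mol at ωB97M-V/def2-TZVP. The blind forecast of 22.0 kcal/mol for the barrier in free energy (low modes after Grimme, 1 atm) above the complex of the two partners at ωB97M-V/def2-TZVP//B3LYP-D3(BJ)/def2-SVP in the gas phase came out 10.1 kcal/mol too high.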